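Question: for the insertion of carbon monoxide, `[C-]#[O+]`, into the amide `O=C(CO)NO` to give `O=C(CO)C(=O)NO`, how high is the barrier, and what does the transition state look like?

The forecaster thought at once of an uncatalysed insertion that would have to squeeze three atoms into a triangle. The forecaster reasoned that the amide bond between carbon and nitrogen should carry some double-bond character fed by the nitrogen lone pair. It reasoned that the hydroxyl group on nitrogen would pull some of that density away, and that it would make the nitrogen a slightly better leaving group. The forecaster judged carbon monoxide to be a weak reagent in both senses, so it expected its carbon to have to give its lone pair to one neighbour while accepting the other. The forecaster concluded that all this should cost far more than a simple addition to a carbonyl group. On the position of the saddle point, the forecaster argued that the two sides should lie close in energy, so that neither side would pull the transition state toward itself. It reasoned that so much reorganisation within a tight triangle should nevertheless put the saddle point on the late side. The old bond at nitrogen was expected to be stretched well beyond its normal length, and the new bond at nitrogen was expected to be largely made yet still somewhat long.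

The drawn structures give the bookkeeping. In the labelled reaction `[C-:9]#[O+:4].O=[C:3](CO)[NH:8]O>>O=[C:3](CO)[C:9](=[O:4])[NH:8]O`, C3-C9 forms, N8-C9 forms and N8-C3 breaks. The three reacting atoms C3, N8 and C9 make up a ring of three at the transition state.

For that triangle the calculation gives lengths of 1.59 Å for C3-C9 and 1.79 Å for N8-C9 and 1.65 Å for N8-C3 at the transition state. A word on definitions: bond orders are Wiberg bond orders in the IAO basis and charges are IAO charges, at B3LYP-D3(BJ)/def2-SVP on the data set's geometries. On how far each bond has come, C3-C9 has made 84% of its change in bond order at the transition state, N8-C9 has made 41% of its change in bond order, and N8-C3 has made 47% of its change in bond order. Over the set, on average the three forming and breaking bonds stand at 57% of their change in bond order. The carbonyl bond of the inserting molecule shows a bond order of 2.15 for C9-O4.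

Now the energies, with their convention: what follows is electronic energy at B3LYP-D3/TZVP in the gas phase wherever nothing else is named, with each barrier counted from the separate reactants, each as the data set optimised it on its own. The energies are the RGD1 data set's own, at B3LYP-D3/TZVP; the set assigned the saddle point to this reaction with a trained classifier and reports no path followed from it at a DFT level; bond orders and charges are ours, at B3LYP-D3(BJ)/def2-SVP on the data set's geometries. The calculation gives a barrier of 53.7 kcal/mol in electronic energy at B3LYP-D3/TZVP in the gas phase (above the separate reactants, each as the data set optimised it on its own). Between the two sides it gives a reaction energy of -1.4 kcal/mol in electronic energy at B3LYP-D3/TZVP in the gas phase (between the molecules of the two sides, each as the data set optimised it on its own). For the back reaction it gives a reverse barrier of 55.1 kcal/mol in electronic energy at B3LYP-D3/TZVP in the gas phase (above the product as the data set optimised it on its own).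

The verdicts come item by item. On the height: the blind forecast of 50.0 kcal/mol for the barrier in electronic energy at B3LYP-D3/TZVP in the gas phase (above the separate reactants, each as the data set optimised it on its own) came out 3.7 kcal/mol too low. On where the saddle point lies: the blind forecast that the transition state would be late does not hold: the saddle point is central. On the new bond at nitrogen: the blind forecast of 1.60 Å for N8-C9 at the transition state came out 0.19 Å too short. On the old bond at nitrogen: the forecast of 1.95 Å for N8-C3 came out 0.30 Å too long.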